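Bonds to make in `C[N+:3](=[CH2:9])[N-:2]C(=O)C(F)(F)F.CC(=O)N[CH:1]=[CH2:7]>>CC(=O)N[C@@H:1]1[CH2:9][N:3](C)[N:2](C(=O)C(F)(F)F)[CH2:7]1`: C9-C1 and N2-C7. C9-N3 drops to a single bond, and C1-C7 drops to a single bond.

Reading the structures: on the azomethine imine, C9 is the methylene end, double-bonded to N3, which carries the methyl group and the formal plus charge. N2 carries the formal minus charge and the trifluoroacetyl group. On the alkene, C1 carries the acetamido group and C7 is the methylene end. So C9 ends up on the substituted carbon, N2 ends up on the methylene end, and the drawn product has a five-membered ring with the two nitrogens adjacent. The step drawn here, read from left to right, is a 1,3-dipolar cycloaddition of an azomethine imine to an alkene.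

The saddle point, of endo shape, and the minima on both sides were optimised at B3LYP-D3(BJ)/def2-SVP. Every other level here is a single point on those geometries. Open questions: how high is the barrier at each level, what reaction energy goes with it, and how far does each barrier sit from the value at the geometry's own level?

Unless something else is named, barriers are counted from the separated molecules and given in electronic energy, in the gas phase, at B3LYP-D3(BJ)/def2-SVP. The starting value is a 6.2 kcal/mol barrier at B3LYP-D3(BJ)/def2-SVP in the gas phase, in electronic energy, above the separated molecules. Then come the single points, one functional after another. With the basis set unchanged, the next entry is a 5.1 kcal/mol barrier at PBE0-D3(BJ)/def2-SVP//B3LYP-D3(BJ)/def2-SVP in the gas phase, in electronic energy, above the separated molecules. Moving to another basis set, the calculation has a 15.4 kcal/mol barrier at B3LYP/6-31G(d)//B3LYP-D3(BJ)/def2-SVP in the gas phase, in electronic energy, above the separated molecules. A new functional on that basis set brings an 8.4 kcal/mol barrier at M06-2X/6-31G(d)//B3LYP-D3(BJ)/def2-SVP in the gas phase, in electronic energy, above the separated molecules. Keeping that functional and changing the basis set, the calculation arrives at a 13.0 kcal/mol barrier at M06-2X/def2-TZVP//B3LYP-D3(BJ)/def2-SVP in the gas phase, in electronic energy, above the separated molecules. The closing single point shows a 13.4 kcal/mol barrier at ωB97X-D/def2-TZVP//B3LYP-D3(BJ)/def2-SVP in the gas phase, in electronic energy, above the separated molecules.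

Now the reaction energies, in the same order of levels. The series begins with a -40.5 kcal/mol reaction energy at B3LYP-D3(BJ)/def2-SVP in the gas phase, in electronic energy, between the separate, relaxed molecules of the two sides. Next stands a -49.1 kcal/mol reaction energy at PBE0-D3(BJ)/def2-SVP//B3LYP-D3(BJ)/def2-SVP in the gas phase, in electronic energy, between the separate, relaxed molecules of the two sides. Then comes a -32.2 kcal/mol reaction energy at B3LYP/6-31G(d)//B3LYP-D3(BJ)/def2-SVP in the gas phase, in electronic energy, between the separate, relaxed molecules of the two sides. The following entry is a -47.5 kcal/mol reaction energy at M06-2X/6-31G(d)//B3LYP-D3(BJ)/def2-SVP in the gas phase, in electronic energy, between the separate, relaxed molecules of the two sides. After it the calculation has a -39.6 kcal/mol reaction energy at M06-2X/def2-TZVP//B3LYP-D3(BJ)/def2-SVP in the gas phase, in electronic energy, between the separate, relaxed molecules of the two sides. The series closes with a -41.0 kcal/mol reaction energy at ωB97X-D/def2-TZVP//B3LYP-D3(BJ)/def2-SVP in the gas phase, in electronic energy, between the separate, relaxed molecules of the two sides.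

Now the shifts against the geometry's own level, again in that order. From B3LYP-D3(BJ)/def2-SVP to B3LYP/6-31G(d)//B3LYP-D3(BJ)/def2-SVP the barrier, counted from the separated molecules, rises by 9.2 kcal/mol; both barriers are in electronic energy in the gas phase. For the next functional, from B3LYP-D3(BJ)/def2-SVP to M06-2X/6-31G(d)//B3LYP-D3(BJ)/def2-SVP the barrier, counted from the separated molecules, rises by 2.2 kcal/mol; both barriers are in electronic energy in the gas phase. Keeping that functional and changing the basis set, from B3LYP-D3(BJ)/def2-SVP to M06-2X/def2-TZVP//B3LYP-D3(BJ)/def2-SVP the barrier, counted from the separated molecules, rises by 6.8 kcal/mol; both barriers are in electronic energy in the gas phase. And for the closing single point, from B3LYP-D3(BJ)/def2-SVP to ωB97X-D/def2-TZVP//B3LYP-D3(BJ)/def2-SVP the barrier, counted from the separated molecules, rises by 7.2 kcal/mol; both barriers are in electronic energy in the gas phase.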